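`[CH:1]#[N+:8][O-:4].C[C:7]1=[CH:5]CCCC1=O>>C[C@@:7]12C(=O)CCC[C@@H:5]1[CH:1]=[N:8][O:4]2`

`[CH:1]#[N+:8][O-:4].CO[C:7]1=[CH:5]CCCC1=O>>CO[C@:7]12C(=O)CCC[C@H:5]1[CH:1]=[N:8][O:4]2`

The pair shown is made of two reactions of a single class: from left to right as drawn, a 1,3-dipolar cycloaddition of a nitrile oxide to an alkene each time.

Both reactions share the same left-hand partner and the same ring: the methyl member and the methoxy member each start from the nitrile oxide, a three-atom chain C1, N8, O4 with a hydrogen on C1, a positive charge on N8 and a negative charge on O4. Beside it stands a six-membered ring ketone whose ring carries the double bond C5-C7, with C7 joined to the ketone carbon. On the right-hand side of each reaction stands a single molecule: the six-membered ring, still holding its ketone, now fused along C5-C7 to a new five-membered ring made of C1, N8, O4, C7 and C5. That product has two bonds the left-hand side lacks: C1-C5 and O4-C7. C5-C7 drops to a single bond, and C1-N8, a triple bond on the left, is a double bond on the right. The formal charges on N8 and O4 are gone. The one group changed is the substituent on C7: a methyl group in the methyl member, a methoxy group, bound through its oxygen, in the methoxy member. On both sides that group sits directly on C7, an atom whose bonds change, one atom away from C5. On the right-hand side, C7 carries it alongside O4, C5 and the ketone carbon.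

Which member has the lower, that is the more negative, reaction energy is said only for differences above 1.0 kcal/mol; the same structures, those optimised at B3LYP-D3(BJ)/def2-SVP, are used at both levels; either member's reaction energy is a difference between the separate, relaxed molecules of the two sides: right-hand side less left-hand side; gas phase and electronic energy are common to the four reaction energies. The reaction energies at M06-2X/def2-TZVP are -40.9 kcal/mol (the methyl member) and -45.1 kcal/mol (the methoxy member); the two differ by 4.2 kcal/mol, with the methoxy member the lower. The methyl member's reaction energy at ωB97M-V/def2-TZVP amounts to -44.6 kcal/mol, the methoxy member's to -49.2 kcal/mol, so that the methoxy member lies 4.6 kcal/mol lower. The methoxy member's reaction energy less the methyl member's equals the energy of an exchange on paper, in which the methoxy member's reaction runs forwards and the methyl member's backwards. On going from M06-2X/def2-TZVP to ωB97M-V/def2-TZVP the reaction energy of the methyl member shifts by -3.7 kcal/mol, the one of the methoxy member by -4.1 kcal/mol: the difference goes from -4.2 kcal/mol to -4.6 kcal/mol, a change of 0.4 kcal/mol. Within the class (865 counted pairs from 961 reactions), by size, reaction energies shift by 4.3 kcal/mol in the median and differences change by 0.3 kcal/mol; eight in ten differences change by no more than 0.7 kcal/mol; 595 pairs can be ranked at M06-2X/def2-TZVP, and at ωB97M-V/def2-TZVP the ranking is unchanged in 561, reversed in none and lost, as too close, in 34; this pair was itself counted. On a further pair from this class, estimate the difference at ωB97M-V/def2-TZVP by the one at M06-2X/def2-TZVP; eight times out of ten the two lie within 0.7 kcal/mol; of the 595 ranked pairs the ranking survives in 561; the 0.3 kcal/mol of a difference compares with 4.3 kcal/mol for a reaction energy on its own: at least double; whether either level is right in itself, these counts do not say. The rule, applied to this pair, misses by 0.4 kcal/mol, within the 0.7 kcal/mol allowed; the ranking is the same both times: the methoxy member lies lower at M06-2X/def2-TZVP and at ωB97M-V/def2-TZVP.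

How often such an estimate holds was counted on some computed cases of the class; for further cases it may hold less often.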